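In `Br[C:2](/[CH:5]=[CH:4]\[CH:7]=[CH:3]/[CH:10]=[CH2:6])=[CH2:11]>>Br/[C:2]1=[CH:5]/[CH:4]=[CH:7]\[CH:3]=[CH:10]/[CH2:6][CH2:11]1`, the two carbons that have to join, C6 and C11, are both methylene ends of an open chain. A bromine stands on C2, the neighbour of C11, whereas C10, the neighbour of C6, carries hydrogen. One bond forms, C6-C11. The ring of the product as drawn has eight carbon atoms, and the bromine stays on it. Along the chain the drawn pattern of double and single bonds is shifted by one position. C6-C10, C3-C7, C4-C5 and C2-C11 each drop to a single bond. C10-C3, C7-C4 and C5-C2 each rise to a double bond. The drawing leaves several matters open. How close are the two ends at the saddle point, and how far have the bonds along the chain shifted by then? Does the end beside the bromine differ from the other end in charge? How high is the climb, and where does the step end?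

The step drawn here, read from left to right, is an 8 pi electrocyclic ring closure of an octatetraene. The barrier is counted from the lowest conformer of the tetraene; the reactant end of the computed path is a coiled form of the chain that lies above that conformer, so a height counted from that end is smaller and is not the barrier of the reaction.

The optimised saddle-point structure has C6-C11 at 2.38 Å at the transition state, and the path ends with C6-C11 at 1.53 Å at the product end of the path. How far has the new bond come at that point? Charges are IAO charges and bond orders are Wiberg bond orders in the IAO basis, at B3LYP-D3(BJ)/def2-SVP. C6-C11 has made 22% of its change in bond order at the transition state, with a bond order of 0.26 for C6-C11. The saddle point is early. Three of the bonds drawn double in the tetraene show a bond order of 1.58 for C6-C10 at the transition state, a bond order of 1.53 for C3-C7 and a bond order of 1.53 for C4-C5. The fourth, which carries the bromine, shows a bond order of 1.58 for C2-C11. The bonds drawn single in the tetraene show a bond order of 1.31 for C10-C3, a bond order of 1.31 for C7-C4 and a bond order of 1.29 for C5-C2.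

The charges at the two ends come next. For the end remote from the bromine, the path has C6 with a charge of -0.25 e at the reactant end of the path and C6 with a charge of -0.24 e at the transition state. Beside these stand C11 with a charge of -0.27 e at the reactant end of the path and C11 with a charge of -0.26 e at the transition state.

What remains is the energy of the step. The setting, unless another is named: electronic energy with zero-point energy, ωB97M-V/def2-TZVP//B3LYP-D3(BJ)/def2-SVP, the gas phase, with a barrier measured from the reactant at its lowest located minimum. The ring closure has a barrier that comes to 14.1 kcal/mol above the reactant at its lowest located minimum, in electronic energy with zero-point energy at ωB97M-V/def2-TZVP//B3LYP-D3(BJ)/def2-SVP in the gas phase. The step ends with a reaction energy of -15.5 kcal/mol between the reactant and the product, each at its lowest located minimum, in electronic energy with zero-point energy at ωB97M-V/def2-TZVP//B3LYP-D3(BJ)/def2-SVP in the gas phase.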